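What could the forecaster see, and what not? It had the two drawn structures, the list of bonds that change, the level and the medium. It had no number. I set myself in the same seat and read the drawing myself.

The reactant is `[H]/N=C(/C)[NH:7][O:6][N:5]=C`. N7 bears a hydrogen and the amidine carbon, and it is bonded to O6. O6 is bonded to N5. N5 carries a methylene group by a double bond. The product is `[H]/N=C(/C)[N@@H+:7]([N:5]=C)[O-:6]`. There N7 has four partners and a formal positive charge, and O6 has one partner and a formal negative charge. So N7-N5 forms. O6-N5 breaks. N7, O6 and N5 make a ring of three atoms at the transition state. That much is plain reading.

Now the forecaster's line of thought. The forecaster reasoned that the lone pair on N7 could reach for N5. It thought the nitrogen-oxygen bond at N5 would be weak and easy to stretch. The forecaster argued that O6 would have nothing but the neighbouring cationic nitrogen to take up its negative charge. The forecaster concluded that the product would be charge-separated and costly in the gas phase. It reasoned that this cost and the tight triangle should push the barrier up. It also inferred that the transition state should be late. The forecaster pictured the forming bond as fairly short there and expected the breaking bond to be stretched but not severed.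

I turn to the geometry of the saddle point. The calculation gives N7-N5 at 1.75 Å and O6-N5 at 1.83 Å at the transition state. I want to know how much bonding sits in those distances. A word on definitions comes in here: charges are IAO charges and bond orders are Wiberg bond orders in the IAO basis, at B3LYP-D3(BJ)/def2-SVP on the data set's geometries. The calculation gives a bond order of 0.54 for N7-N5 at the transition state and a bond order of 0.47 for O6-N5. On how far each has come: N7-N5 has made 57% of its change in bond order, and O6-N5 has made 60% of its change in bond order. Over both bonds, on average the two forming and breaking bonds stand at 59% of their change in bond order. Next I ask where the charge sits in the triangle. The calculation puts -0.01 e on N7, 0.00 e on N5 and -0.45 e on O6.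

Now I need energies, and a convention for them: unless something else is named, an energy here is an electronic energy at B3LYP-D3/TZVP in the gas phase, and a barrier is counted from the reactant as the data set optimised it on its own. The energies are the RGD1 data set's own, at B3LYP-D3/TZVP; the set assigned the saddle point to this reaction with a trained classifier and reports no path followed from it at a DFT level; bond orders and charges are ours, at B3LYP-D3(BJ)/def2-SVP on the data set's geometries. For the forward step the calculation gives a barrier of 70.7 kcal/mol in electronic energy at B3LYP-D3/TZVP in the gas phase (above the reactant as the data set optimised it on its own). Between the two sides it gives a 4.9 kcal/mol reaction energy in electronic energy at B3LYP-D3/TZVP in the gas phase (between the molecules of the two sides, each as the data set optimised it on its own). For the way back it gives a reverse barrier in electronic energy at B3LYP-D3/TZVP in the gas phase (above the product as the data set optimised it on its own) that comes to 65.8 kcal/mol.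

I go through the items one by one. On the forming bond: the blind forecast of 1.85 Å for N7-N5 at the transition state was 0.10 Å too long, which counts as a hit. On the breaking bond: the forecast of 1.80 Å for O6-N5 was 0.03 Å too short, which counts as a hit. On the position of the transition state: the blind forecast that the transition state would be late does not hold: the transition state is central. On the barrier: the blind forecast of 43.0 kcal/mol for the barrier in electronic energy at B3LYP-D3/TZVP in the gas phase (above the reactant as the data set optimised it on its own) was 27.7 kcal/mol too low.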